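Start with the bonds to make and break, as the drawing has them: `COC(=O)Cc1cnc[c:9]([N:1]=[N+:3]=[N-:5])[n:2]1>>COC(=O)Cc1cnc[c:9]2[n:1][n:3][n:5][n:2]12`. The one new bond is N2-N5, from the ring nitrogen N2 to the end nitrogen N5 of the azide group on C9. No bond breaks in the drawing. C9-N1 gains double-bond character. The side chain with the methyl ester stays as drawn on both sides. The product carries a five-membered ring of four nitrogens and one carbon, fused to the six-membered ring of the starting material.

The step drawn here, read from left to right, is an azide-tetrazole ring closure.

As someone who has to handle the azide, I have two plain questions. How high is the pass between the open azide and the closed ring? Does the closed form end up above or below the open one? A third question comes with any computed number: how far does it differ from one level to another?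

The saddle point and the minima on both sides were optimised at B3LYP-D3(BJ)/def2-SVP in the gas phase, and the other two levels are single points on those structures. Unless something else is named, an energy here is an electronic energy at B3LYP-D3(BJ)/def2-SVP in the gas phase and a barrier is counted from the reactant at its lowest located minimum. For the pass itself, the calculation finds a 21.6 kcal/mol barrier in electronic energy above the reactant at its lowest located minimum at B3LYP-D3(BJ)/def2-SVP in the gas phase. The first single point on those structures gives a 19.2 kcal/mol barrier in electronic energy above the reactant at its lowest located minimum at B3LYP/6-31G(d)//B3LYP-D3(BJ)/def2-SVP in the gas phase. The second single point gives a 21.7 kcal/mol barrier in electronic energy above the reactant at its lowest located minimum at PBE0-D3(BJ)/def2-SVP//B3LYP-D3(BJ)/def2-SVP in the gas phase.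

Now set the closed ring against the open azide. Here the optimised structures have a reaction energy that comes to 1.4 kcal/mol in electronic energy between the reactant and the product, each at its lowest located minimum at B3LYP-D3(BJ)/def2-SVP in the gas phase. The first single point has a reaction energy that comes to -0.4 kcal/mol in electronic energy between the reactant and the product, each at its lowest located minimum at B3LYP/6-31G(d)//B3LYP-D3(BJ)/def2-SVP in the gas phase. The second has a reaction energy that comes to -2.9 kcal/mol in electronic energy between the reactant and the product, each at its lowest located minimum at PBE0-D3(BJ)/def2-SVP//B3LYP-D3(BJ)/def2-SVP in the gas phase.

Back to the pass: how far apart do the barriers sit, level by level? For the first single point, going from B3LYP-D3(BJ)/def2-SVP to B3LYP/6-31G(d)//B3LYP-D3(BJ)/def2-SVP, in electronic energy in the gas phase, lowers the barrier, counted from the reactant at its lowest located minimum, by 2.4 kcal/mol. For the second, going from B3LYP-D3(BJ)/def2-SVP to PBE0-D3(BJ)/def2-SVP//B3LYP-D3(BJ)/def2-SVP, in electronic energy in the gas phase, moves the barrier, counted from the reactant at its lowest located minimum, by 0.1 kcal/mol: the two values count as about the same.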